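Both starting molecules are open chains built the same way: `[CH2:2]=[CH:8][C-:4](CC)[N+:5]#[C:1]C` has an ethyl group on C4, and `[CH2:2]=[CH:8][C-:4]([N+:5]#[C:1]C)OC` has a methoxy group on that atom. C4 bears a formal negative charge. Beside it stand N5, with a formal positive charge, and C8, the inner carbon of a vinyl arm that ends in C2. N5 is bonded to C1, which carries a methyl group.

The ethyl member reacts as `CC[C-:4]([CH:8]=[CH2:2])[N+:5]#[C:1]C>>CC[C:4]1=[CH:8][CH2:2][C:1](C)=[N:5]1`, and the methoxy member as `CO[C-:4]([CH:8]=[CH2:2])[N+:5]#[C:1]C>>CO[C:4]1=[CH:8][CH2:2][C:1](C)=[N:5]1`. The product `CC[C:4]1=[CH:8][CH2:2][C:1](C)=[N:5]1` has a five-membered ring. The new bond is C1-C2. In the same step C4-C8 rises to a double bond, C8-C2 drops to a single bond and C1-N5 drops from a triple to a double bond. The group that varies stands on C4: an end of C4-C8, and an atom with one other atom between it and each end of C1-C2.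

How high is the barrier with each group? Energies are given in electronic energy at ωB97M-V/def2-TZVP//B3LYP-D3(BJ)/def2-SVP in the gas phase, unless something else is named, and a barrier is counted from the reactant at its lowest located minimum. Across the pair, from the methoxy member to the ethyl member the barrier in electronic energy above the reactant at its lowest located minimum at ωB97M-V/def2-TZVP//B3LYP-D3(BJ)/def2-SVP in the gas phase goes up by 2.6 kcal/mol, from 7.8 kcal/mol to 10.4 kcal/mol.

How far has the new bond come at the transition state of each member? The bond orders are of Wiberg's kind, in the IAO basis and the charges are IAO charges, at B3LYP-D3(BJ)/def2-SVP. The share of its change in bond order that C1-C2 has made at the transition state of the methoxy member, 24%, and that at the transition state of the ethyl member, 25%, are about the same. As for the place of that point on the path, the transition state is early in both members.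

What charge sits on the two ends of the new bond at that point? On the carbon that carries the methyl group, the charge on C1 at the transition state of the methoxy member, 0.01 e, is more negative than that at the transition state of the ethyl member, 0.05 e. At the end of the vinyl arm, the charge on C2 at the transition state of the methoxy member, -0.29 e, is more positive than that at the transition state of the ethyl member, -0.33 e.

Where does each member end up once the ring has closed? The reaction energy in electronic energy between the separate, relaxed molecules of the two sides at ωB97M-V/def2-TZVP//B3LYP-D3(BJ)/def2-SVP in the gas phase for the ethyl member, -51.8 kcal/mol, is higher than that for the methoxy member, -54.4 kcal/mol.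

A last look goes back to the barriers: the barrier in electronic energy above the reactant at its lowest located minimum at B3LYP-D3(BJ)/def2-SVP in the gas phase for the ethyl member, 13.2 kcal/mol, is higher than that for the methoxy member, 10.1 kcal/mol.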